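Take the step as drawn: `C=C/[CH:5]=[CH:7]\[CH:8]=[CH:3]/[C:1](C)=[O:2]>>C=C[C@H:5]1[CH:7]=[CH:8][CH:3]=[C:1](C)[O:2]1`. On the left is an open chain with a ketone at one end and a vinyl group at the other. The ketone carbon C1 carries a methyl group, is double-bonded to O2, and has C3 as its other neighbour. At the far end of the reacting stretch, C5 carries the vinyl group and one hydrogen. C3, C7 and C8 each carry one hydrogen, so the methyl group and the vinyl group are the two substituents on that stretch.

Counting along the chain, I find four double bonds in a row, with single bonds between them: the vinyl group, C5-C7, C8-C3 and C1-O2. Both inner carbon-carbon double bonds are drawn cis.

On the right is a six-membered ring with one oxygen in it. Nothing leaves and nothing is added, so the product is an isomer of the chain. C5-O2 forms, tying the ketone oxygen to the carbon that bears the vinyl group. C5-C7 drops to a single bond, C7-C8 rises to a double bond, C8-C3 drops to a single bond, C3-C1 rises to a double bond, and C1-O2 drops to a single bond. As drawn, no bond breaks outright. C5 ends up with four different neighbours (hydrogen, the vinyl group, O2 and C7), and the product is drawn as one hand of that stereocentre. The vinyl group itself comes through unchanged.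

How high is the barrier to this ring closure?

Each number in a solvent rests on single points at the gas-phase geometries, in electronic energy at B3LYP-D3(BJ)/def2-SVP, and is set against the gas phase; the barrier is counted from the minimum at the reactant end of the path; up to 0.5 kcal/mol counts as about the same. The calculation gives this ring closure a barrier of 17.8 kcal/mol in the gas phase. The conductor-like model raises the barrier by 1.8 kcal/mol in acetonitrile and raises it by 0.9 kcal/mol in toluene. SMD raises the barrier by 1.5 kcal/mol in acetonitrile and raises it by 0.7 kcal/mol in toluene. For each solvent the two continuum models, the conductor-like one and SMD, give barriers within 0.5 kcal/mol of each other. By charge is meant the IAO charge. The labelled atoms are C1, O2, C3, C5, C7 and C8, the ring atoms of the product as drawn, and at them C5-O2 forms, C7-C8 and C3-C1 rise to double bonds, and C5-C7, C8-C3 and C1-O2 drop to single bonds. Signs aside, the labelled atoms bear about as much charge at the transition state as at the reactant end of the path. Of every 100 steps computed alike whose labelled atoms bear about as much charge, signs aside, at the transition state, acetonitrile in the conductor-like model lowers the barrier in 48, leaves it about the same in 35 and raises it in 17: this step is one of the 17 with the higher barrier; in SMD acetonitrile raises this step's barrier.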